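Two bonds have to be made in `[CH:8]#[N+:7][NH-:4].C=CCN1C(=O)[CH:5]=[CH:1]C1=O>>C=CCN1C(=O)[C@H:5]2[CH:8]=[N:7][NH:4][C@H:1]2C1=O`: C8-C5 and N4-C1. In the same step C8-N7 drops to a double bond and C5-C1 drops to a single bond. As drawn, from left to right, this step is a 1,3-dipolar cycloaddition of a nitrile imine to an alkene. The nitrile imine `[CH:8]#[N+:7][NH-:4]` is a chain of three atoms: C8, N7 and N4. C8 carries one hydrogen and is joined to N7 by a triple bond. N7 carries no hydrogen and bears the formal positive charge, while N4 carries one hydrogen and bears the formal negative charge, so the molecule as a whole is neutral. C8 and N4 are the two ends of the chain, and neither bears a substituent beyond its hydrogen. The alkene `C=CCN1C(=O)[CH:5]=[CH:1]C1=O` is a five-membered cyclic imide whose ring holds one nitrogen, two carbonyl carbons and the two alkene carbons C5 and C1. Each of C5 and C1 bears one hydrogen and is bonded to one of the carbonyl carbons, and both carbonyl carbons are attached to the ring nitrogen. That nitrogen bears an allyl group, whose terminal carbon-carbon double bond is a second alkene in the molecule; it carries no label and stands unchanged in the product. The end carbon C8 of the chain pairs with C5, and the end nitrogen N4 pairs with C1. What is new in the product `C=CCN1C(=O)[C@H:5]2[CH:8]=[N:7][NH:4][C@H:1]2C1=O` is a five-membered ring of C8, N7, N4, C1 and C5, which shares C5-C1 with the imide ring; C8 now bears a double bond to N7, the formal charges are gone, and C5 and C1 are stereocentres, each with one hydrogen. Barriers from the complex of the two partners, in electronic energy, in the gas phase, on geometries optimised at B3LYP-D3(BJ)/def2-SVP. The two molecules first bind to a complex that lies 7.6 kcal/mol below them at M06-2X/def2-TZVP; from the separated molecules the saddle point stands at 0.7 kcal/mol: the barriers here count from the complex, where the climb starts. Between M06-2X/def2-TZVP and ωB97M-V/def2-TZVP this step's barrier moves by -1.5 kcal/mol: from 8.3 kcal/mol to 6.8 kcal/mol. Over 285 steps of the class, computed alike, that change has a median of -1.0 kcal/mol; its middle eight tenths run from -1.4 kcal/mol to -0.5 kcal/mol: this step lies under the lower end of that span. Add the class's median to a barrier at M06-2X/def2-TZVP: in eight of ten or more of these steps the sum lay within 0.5 kcal/mol of the barrier at ωB97M-V/def2-TZVP; on a next step of the class allow for as much. On this step itself 8.3 kcal/mol with the median added gives 7.3 kcal/mol, 0.5 kcal/mol from the 6.8 kcal/mol at ωB97M-V/def2-TZVP: within that allowance; the allowance is the longer of the span's two sides, so a step beyond the span's nearer end can still lie within the allowance; without the median added the miss is 1.5 kcal/mol; this step is itself among the 285 steps counted.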